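`[Rh+2:6]<-1<-2<-3<-4(<-[cH]5[cH]4[cH-]1[cH]3[cH]52)(<-[n:3]1c(c2c(nn(-c3ccccc3)c2)cc1-c1csc[cH:1]1)C)[O:2]C(=[O:5])C(C)(C)C`

The organic partner is a pyridine fused to a pyrazole, and it is held on rhodium through the pyridine nitrogen N3. One carbon beside N3 carries a methyl group, and the other carries a thiophene. The pyrazole nitrogen away from the ring fusion bears a phenyl group. On the thiophene, C1 stands next to the carbon that joins the two rings, and it carries H1.

The whole step is drawn here: `[Rh+2:6]<-1<-2<-3<-4(<-[cH]5[cH]4[cH-]1[cH]3[cH]52)(<-[n:3]1c(c2c(nn(-c3ccccc3)c2)cc1-c1csc[cH:1]1)C)[O:2]C(=[O:5])C(C)(C)C>>[Rh+2:6]<-1<-2<-3<-4<-5(<-[cH]6[cH]1[cH]4[cH-]2[cH]63)(<-[O:2]=C([OH:5])C(C)(C)C)[c:1]1cscc1-c1cc2c(cn(-c3ccccc3)n2)c([n:3]51)C`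

Arrows mark atoms through which ligands lend electrons to the metal, and arrows from neighbouring carbons stand for one side-on hold. The ligands of Rh6 at the start include cyclopentadienyl and pivalate. The pivalate is attached through O2, while its carbonyl oxygen O5 stands apart from the metal, and a tertiary butyl group sits on its carboxyl carbon. Behind the energies and coordinates stands a neural network potential, OrbMol v2. The system bears a single positive charge, and the counterion was left out. The step is a metalation of an aromatic carbon by rhodium, with the proton passed to a bound carboxylate. Opening the carboxylate chelate comes before this step and is not in the barrier. In the drawing Rh6-C1 and H1-O5 form while C1-H1 breaks.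

The drawn product has rhodium held in a chelate ring by N3 and C1, joined through the carbons that link pyridine and thiophene. Pivalic acid remains on the metal through O2, now the carbonyl oxygen, with the former H1 on O5. The cyclopentadienyl ring, the thiophene sulfur, both pyrazole nitrogens and the phenyl group take no part in the bond changes.

The drawing leaves questions open. How near to the metal is C1 before any bond is drawn, and how does it arrive? At the start C1 touches Rh6, although the drawing gives no bond. Rh6-C1 runs from 2.42 Å through 2.17 Å at the saddle point to 2.01 Å.

How does the proton cross from C1 to O5? At the start C1-H1 is 1.08 Å, at the saddle point 1.27 Å, and H1-O5 goes from 1.39 Å in the transition state to 0.99 Å at the end. The angle C1-H1-O5 is 170° at the transition state.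

Does the pivalate keep its hold on rhodium during the transfer? At the transition state Rh6-O2 comes to 2.07 Å; it is 2.03 Å at the start and 2.14 Å at the end, and at the transition state the angle O2-Rh6-C1 comes to 99°.

What shape does the new chelate take? The angle N3-Rh6-C1 is 79° in the transition state and 80° at the end.

What does the passage cost, and where does it end? OrbMol v2 was fitted to ωB97M-V/def2-TZVPD; a small network taught at that level on like steps corrected its electronic energies. The electronic energies hold no zero-point energy, while a hydrogen moves in this step. Barriers count from the starting minimum, as gas-phase electronic energy. This step has an activation barrier of 8.1 kcal/mol. One starting conformer underlies the barrier. The second minimum sits 10.7 kcal/mol below the first, which leaves 18.8 kcal/mol for the reverse step. Only this step of the cycle was computed.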